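What sits on the reacting atoms? The structures as drawn are the place to start: `CC[C:1]1=[CH:2][CH:6]=[CH:8]C1.C1COC([CH:5]=[O:9])O1>>CC[C@:1]12C[C@H:8]([CH:6]=[CH:2]1)[C@H:5](C1OCCO1)[O:9]2`. On the left stands a carbon ring of five atoms with two double bonds. C1 carries the ethyl group and is joined to the ring's methylene carbon. C8, at the other end of the diene unit, carries a hydrogen and is joined to that same methylene carbon. The partner is an aldehyde: C5 carries a hydrogen, is doubly bonded to O9, and has as its other neighbour the carbon between the two oxygens of a second five-membered ring.

As drawn, from left to right, this step is a hetero-Diels-Alder reaction of a diene with a heterodienophile.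

What has to change? C8-C5 forms and C1-O9 forms. In the same step C2-C1 drops to a single bond, C8-C6 drops to a single bond, C6-C2 rises to a double bond and C5-O9 drops to a single bond. On what structures does any number rest? The saddle point and the minima on both sides were optimised at B3LYP-D3(BJ)/def2-SVP. At the saddle point the reacting atoms form a ring of six atoms, and the transition state is endo.

Two questions stay open. How high is the barrier at that level? And how far does the number differ at the other levels, each a single point on those structures?

Unless something else is named, an energy here is an electronic energy at B3LYP-D3(BJ)/def2-SVP in the gas phase and a barrier is counted from the separated molecules.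

The starting figure from the calculation is a barrier of 6.0 kcal/mol in electronic energy above the separated molecules at B3LYP-D3(BJ)/def2-SVP in the gas phase. A first single point yields a barrier of 14.2 kcal/mol in electronic energy above the separated molecules at B3LYP/6-31G(d)//B3LYP-D3(BJ)/def2-SVP in the gas phase. A second one returns a barrier of 11.0 kcal/mol in electronic energy above the separated molecules at B3LYP-D3(BJ)/def2-TZVP//B3LYP-D3(BJ)/def2-SVP in the gas phase. The third, with a different functional and basis set, brings a barrier of 10.0 kcal/mol in electronic energy above the separated molecules at M06-2X/6-311+G(d,p)//B3LYP-D3(BJ)/def2-SVP in the gas phase.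

What separates the product from the two starting molecules? The same structures yield a reaction energy of -17.0 kcal/mol in electronic energy between the separate, relaxed molecules of the two sides at B3LYP-D3(BJ)/def2-SVP in the gas phase. The first single point brings a reaction energy of -7.4 kcal/mol in electronic energy between the separate, relaxed molecules of the two sides at B3LYP/6-31G(d)//B3LYP-D3(BJ)/def2-SVP in the gas phase. The second has a reaction energy of -8.9 kcal/mol in electronic energy between the separate, relaxed molecules of the two sides at B3LYP-D3(BJ)/def2-TZVP//B3LYP-D3(BJ)/def2-SVP in the gas phase. The third comes to a reaction energy of -18.8 kcal/mol in electronic energy between the separate, relaxed molecules of the two sides at M06-2X/6-311+G(d,p)//B3LYP-D3(BJ)/def2-SVP in the gas phase.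

How far does each barrier stand from the one at the level of the geometry? Taking the levels in the same order, set against B3LYP-D3(BJ)/def2-SVP, B3LYP/6-31G(d)//B3LYP-D3(BJ)/def2-SVP raises the barrier, counted from the separated molecules, by 8.2 kcal/mol; both barriers are in electronic energy in the gas phase. For the second single point, set against B3LYP-D3(BJ)/def2-SVP, B3LYP-D3(BJ)/def2-TZVP//B3LYP-D3(BJ)/def2-SVP raises the barrier, counted from the separated molecules, by 5.0 kcal/mol; both barriers are in electronic energy in the gas phase. For the third, set against B3LYP-D3(BJ)/def2-SVP, M06-2X/6-311+G(d,p)//B3LYP-D3(BJ)/def2-SVP raises the barrier, counted from the separated molecules, by 4.0 kcal/mol; both barriers are in electronic energy in the gas phase.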